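Two bonds have to break in `CO[C@H]1C[C@@H:5]2[C:9](=O)[O:1][C@H:8]1[CH:6]=[CH:7]2>>O=[C:9]=[O:1].CO[C@H]1C[CH:5]=[CH:7][CH:6]=[CH:8]1`: C5-C9 and C8-O1. In the drawing, C5-C7 rises to a double bond, C6-C8 rises to a double bond, C7-C6 drops to a single bond and O1-C9 rises to a double bond. The carbon C9 and the oxygen O1 end up in `O=C=O`. The atoms C5, C7, C6 and C8 stay in the ring of `CO[C@@H]1C=CC=CC1`, which still carries the methoxy group.

The step drawn here, read from left to right, is a retro-Diels-Alder loss of carbon dioxide from the bicyclic adduct of a 2-pyrone and an alkene.

What does the climb to the saddle point cost? Does the number move with the kind of energy, and with the place where the count starts? Each of these needs its own answer, and each answer needs a stated convention. Here the level is ωB97M-V/def2-TZVP//B3LYP-D3(BJ)/def2-SVP in the gas phase, energies are told in electronic energy and a barrier is measured from the reactant at its lowest located minimum, save where something else is named. The bare electronic energy comes first, and the calculation finds a barrier that comes to 39.2 kcal/mol above the reactant at its lowest located minimum, in electronic energy at ωB97M-V/def2-TZVP//B3LYP-D3(BJ)/def2-SVP in the gas phase.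

What becomes of this number once the vibrations enter? The next kind of energy brings a barrier that comes to 36.8 kcal/mol above the reactant at its lowest located minimum, in electronic energy with zero-point energy at ωB97M-V/def2-TZVP//B3LYP-D3(BJ)/def2-SVP in the gas phase. Enthalpy comes next, with a barrier that comes to 37.2 kcal/mol above the reactant at its lowest located minimum, in enthalpy at ωB97M-V/def2-TZVP//B3LYP-D3(BJ)/def2-SVP in the gas phase. Free energy then gives a barrier that comes to 36.1 kcal/mol above the reactant at its lowest located minimum, in free energy (harmonic, 1 atm) at ωB97M-V/def2-TZVP//B3LYP-D3(BJ)/def2-SVP in the gas phase.

How does the handling of soft vibrations enter? The treatment of low modes after Grimme gives each vibration an entropy between that of a harmonic oscillator and that of a free rotor, nearer the rotor the softer the vibration, while zero-point energy and enthalpy stay harmonic. This treatment brings a barrier that comes to 36.3 kcal/mol above the reactant at its lowest located minimum, in free energy (low modes after Grimme, 1 atm) at ωB97M-V/def2-TZVP//B3LYP-D3(BJ)/def2-SVP in the gas phase.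

Does the standard state touch these free energies? For the harmonic treatment, the other standard state brings a barrier that comes to 36.1 kcal/mol above the reactant at its lowest located minimum, in free energy (harmonic, 1 M) at ωB97M-V/def2-TZVP//B3LYP-D3(BJ)/def2-SVP in the gas phase. For the low modes after Grimme, it brings a barrier that comes to 36.3 kcal/mol above the reactant at its lowest located minimum, in free energy (low modes after Grimme, 1 M) at ωB97M-V/def2-TZVP//B3LYP-D3(BJ)/def2-SVP in the gas phase.

Where does the count start? One molecule stands on the left of the arrow, and the path has a reactant end whose minimum is a starting point of its own. From there the calculation reaches a barrier that comes to 39.2 kcal/mol above the minimum at the reactant end of the path, in electronic energy at ωB97M-V/def2-TZVP//B3LYP-D3(BJ)/def2-SVP in the gas phase.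

Where does the step lead? The step has a -4.3 kcal/mol reaction energy between the minima at the two ends of the path, in electronic energy at ωB97M-V/def2-TZVP//B3LYP-D3(BJ)/def2-SVP in the gas phase. The path also shows a -6.9 kcal/mol reaction energy between the minima at the two ends of the path, in electronic energy at B3LYP-D3(BJ)/def2-SVP in the gas phase.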